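In `N#CC[N:9]=[N+:1]=[N-:3].CO[C:5]#[CH:7]>>CO[c:5]1[n:3][n:1][n:9](CC#N)[cH:7]1` the bonds to make are N9-C7 and N3-C5, and the bonds to undo in part are N1-N3 and C7-C5. As drawn, from left to right, this step is a 1,3-dipolar cycloaddition of an azide to an alkyne.

Start with the azide, `N#CC[N:9]=[N+:1]=[N-:3]`. Its chain of three nitrogens runs N9, N1, N3, drawn with double bonds between neighbours, a formal plus charge on the central N1 and a formal minus charge on the end atom N3. N9, the other end of the chain, carries a methylene, and that methylene carries a cyano group. So N3 bears no substituent and N9 bears one. The cyano group stands outside the reacting atoms: its carbon-nitrogen triple bond is drawn the same on both sides.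

Now the alkyne, `[CH:7]#[C:5]OC`. It is terminal and its two ends differ: C7 carries a hydrogen, and C5 carries a methoxy group through its oxygen. The C7-C5 bond is drawn as a triple bond here. Each alkyne carbon meets a different end of the azide: C5, the methoxy carbon, goes to N3, and C7, the carbon with the hydrogen, goes to N9. The opposite pairing of ends gives a different product and lies outside this step.

What is new in the product, `CO[c:5]1[cH:7][n:9](CC#N)[n:1][n:3]1`, is a five-membered triazole ring with three adjacent nitrogens and two carbons, closed by N9-C7 and N3-C5. C5 now bears the methoxy group and N3, C7 bears its hydrogen and N9, and N9 keeps the methylene with its cyano group. The formal charges of the azide are gone, and N1-N3 and C7-C5 are now ring bonds.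

Both barriers are electronic energies in the gas phase, counted from the separated molecules, on geometries from B3LYP-D3(BJ)/def2-SVP. Between B3LYP/def2-SVP and B3LYP-D3(BJ)/def2-SVP this step's barrier moves by -5.0 kcal/mol: from 19.6 kcal/mol to 14.6 kcal/mol. The 125 steps of its class computed alike show -6.6 kcal/mol in the median for that change, eight of ten between -8.0 kcal/mol and -5.2 kcal/mol: this step lies over the upper end of that span. For a next step of this class computed alike: add the class's median to the barrier at B3LYP/def2-SVP and allow for 1.4 kcal/mol: so near the sum came to the barrier at B3LYP-D3(BJ)/def2-SVP in eight of ten or more of these steps. Tried on this step: 13.0 kcal/mol expected, 14.6 kcal/mol found at B3LYP-D3(BJ)/def2-SVP: off by 1.6 kcal/mol, outside the allowance.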